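`COc1ccc([C:7]2=[CH:2][C@@H:8]3[CH:4]=[CH:3][C@H:11]2[C:10](=O)[O:5]3)cc1>>O=[C:10]=[O:5].COc1ccc(-[c:7]2[cH:11][cH:3][cH:4][cH:8][cH:2]2)cc1`

`O=[C:10]1[C@H:11]2[CH:3]=[CH:4][C@@H:8]([O:5]1)[CH:2]=[CH:7]2>>O=[C:10]=[O:5].[cH:11]1[cH:3][cH:4][cH:8][cH:2][cH:7]1`

One class holds both reactions shown: taken from left to right as drawn, either one is a retro-Diels-Alder loss of carbon dioxide from the bicyclic adduct of a 2-pyrone and an alkyne.

The single change between the two structures is the group on C7: a 4-methoxyphenyl group in the 4-methoxyphenyl member, a hydrogen atom in the hydrogen member. On the left-hand side of each reaction stands one bicyclic molecule. Its bridgeheads are C8 and C11, and three two-atom bridges join them: the alkene carbons C2 and C7, the alkene carbons C3 and C4, and the lactone unit of C10 and O5. On the right-hand side stand two molecules: carbon dioxide, and a benzene ring that in the 4-methoxyphenyl member bears the group on C7.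

Two bonds are gone in both reactions: C11-C10 breaks and C8-O5 breaks. The right-hand side has no bond between atoms that are unbonded on the left-hand side. O5-C10 rises to a double bond in the carbon dioxide. C11-C3, C11-C7, C4-C8 and C8-C2, drawn single on the left-hand side, gain double-bond character in the benzene ring. C3-C4 and C7-C2, drawn double on the left-hand side, are bonds of that same ring on the right-hand side.

On both sides the group sits on C7, an end of C11-C7 and of C7-C2. C7 is an end of neither broken bond: it is next to C11, the bridgehead end of C11-C10, and two bonds from C8, the carbon end of C8-O5.

The level B3LYP-D3(BJ)/def2-SVP and the gas phase are common to the four reaction energies; lower means further towards the negative; at 1.0 kcal/mol or less apart, two reaction energies are too close to call; the four numbers rest on the structures optimised at B3LYP-D3(BJ)/def2-SVP, on which the harmonic frequencies are computed at the same level; for both members the reaction energy is taken between the separate, relaxed molecules of the two sides, right-hand side less left-hand side; zero-point correction means adding, for each molecule, the energy that its harmonic vibrations keep at absolute zero.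

Taken in electronic energy, the reaction energy is -46.9 kcal/mol in the 4-methoxyphenyl member's case and -50.0 kcal/mol in the hydrogen member's; the two differ by 3.1 kcal/mol, with the hydrogen member the lower.

The 4-methoxyphenyl member has a reaction energy of -48.9 kcal/mol in the zero-point-corrected energy, the hydrogen member one of -51.9 kcal/mol; the difference comes to 3.0 kcal/mol, and the lower value belongs to the hydrogen member.

The difference, the hydrogen member's reaction energy less the 4-methoxyphenyl member's, is what a formal exchange would cost or give: the hydrogen member's reaction forwards together with the 4-methoxyphenyl member's backwards.

From electronic energy to the zero-point-corrected energy, -2.0 kcal/mol is the shift of the 4-methoxyphenyl member's reaction energy and -1.9 kcal/mol that of the hydrogen member's; the difference between the two changes by 0.1 kcal/mol, from -3.1 kcal/mol to -3.0 kcal/mol.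

For this class the count runs over 329 pairs, which draw on 247 reactions: a pair's difference changes by a median of 0.1 kcal/mol, against 1.8 kcal/mol for a reaction energy alone, both as sizes; in eight pairs out of ten the change is 0.2 kcal/mol or less; ranking is possible in electronic energy for 250 pairs: in the zero-point-corrected energy the ranking comes out the same in 243, opposite in none, too close to call in 7; the pairs counted for the class include this pair.

For one more pair from the class, the difference in electronic energy serves as the estimate in the zero-point-corrected energy, to within 0.2 kcal/mol eight times out of ten; the ranking is kept in 243 of 250 ranked pairs; single reaction energies are shifted at least twice as much, 1.8 kcal/mol against 0.1 kcal/mol in the median; the counts compare one setting with the other and give no verdict on the harmonic treatment.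

In this pair the difference changes by 0.1 kcal/mol, within the rule's 0.2 kcal/mol; in electronic energy as in the zero-point-corrected energy, the lower reaction energy belongs to the hydrogen member.

How often such an estimate holds was counted on some computed cases of the class; for further cases it may hold less often.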